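A dimethylamino nitrogen on one reacting carbon and a dimethoxymethyl group on the other: that is what sits at the reacting atoms in `COC(OC)[CH2:6][C:8][N:7](C)C>>COC(OC)/[CH:6]=[CH:8]/[N:7](C)C`. As drawn, from left to right, this step is a 1,2-shift of hydrogen in a singlet carbene.

Note to self on the reactant, `COC(OC)[CH2:6][C:8][N:7](C)C`: C8 is the carbene carbon. It is bonded to two atoms, N7 and C6, and it bears no hydrogen. N7 carries two methyl groups besides C8, and it bears no hydrogen either. C6 is a methylene carbon between C8 and the dimethoxymethyl carbon, and its two hydrogens are H6 and one unlabelled partner. The dimethoxymethyl carbon itself bears one hydrogen and two methoxy oxygens. The molecule has seven carbons, one nitrogen and two oxygens, with no ring anywhere and no formal charge on any atom. Both sides of the arrow hold these same atoms.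

C6 and C8 are directly bonded, so the hydrogen that changes place passes between neighbouring atoms. One bond forms, H6-C8, and one bond breaks, H6-C6. C6-C8, drawn as a single bond in the reactant, rises to a double bond. The unnamed hydrogen stays on C6, the bonds of the dimethoxymethyl carbon all stay as drawn, and so do those of the methyl groups on N7.

The product, `COC(OC)/[CH:6]=[CH:8]/[N:7](C)C`, is new in its double bond: C8 now bears the former H6 and N7, C6 bears the dimethoxymethyl group, and the drawing puts N7 and the dimethoxymethyl carbon trans across that double bond.

Barriers from the reactant at its lowest located minimum, in electronic energy, in the gas phase, on geometries optimised at B3LYP-D3(BJ)/def2-SVP. +1.7 kcal/mol: by so much this step's barrier moves from B3LYP-D3(BJ)/def2-SVP, 30.4 kcal/mol, to ωB97M-V/def2-TZVP, 32.1 kcal/mol. The class's own record, 117 steps computed alike: a median move of +0.8 kcal/mol, eight of ten from -0.7 kcal/mol to +2.2 kcal/mol: this step lies inside that span. In eight of ten or more of these steps the class's median, added to the barrier at B3LYP-D3(BJ)/def2-SVP, gave the barrier at ωB97M-V/def2-TZVP to within 1.5 kcal/mol: on a next step of the class computed alike allow for that much. For this step the sum is 31.2 kcal/mol and the barrier at ωB97M-V/def2-TZVP 32.1 kcal/mol: 0.9 kcal/mol apart, within the allowance; with nothing added the two barriers lie 1.7 kcal/mol apart; this step is itself among the 117 steps counted.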